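`CC/[C:5](=[CH:4]/[N-:2][N+:8]#[C:10]C)[CH3:9]`

The nitrile carbon C10 carries a methyl group and is triply bonded to N8, which bears the formal positive charge. N2, joined to N8, bears the formal negative charge and is also bonded to the vinyl carbon C4. C4 is double-bonded to C5, and C5 carries an ethyl group and the methyl carbon C9, which holds H9. The reaction as drawn is `CC/[C:5](=[CH:4]/[N-:2][N+:8]#[C:10]C)[CH3:9]>>CC[C:5](/[CH:4]=[N:2]\[N:8]=[CH:10]\C)=[CH2:9]`.

Which bonds change on the way across? H9-C10 forms and H9-C9 breaks. C9-C5 rises to a double bond, C4-N2 rises to a double bond, C5-C4 drops to a single bond, and the triple bond N8-C10 drops to a double bond. The step drawn here, read from left to right, is a [1,6] shift of hydrogen from a methyl group, cis to the dipole on the far carbon of the vinyl group, to the nitrile carbon of an N-vinyl nitrile imine, giving an azine. This shift is one of two rival steps of this nitrile imine, and this calculation does not show it to beat the other, ring closure to a 4H-pyrazole.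

How high is the barrier to this shift, and how much does that number differ from level to level? The saddle point and the minima on both sides were optimised at B3LYP-D3(BJ)/def2-SVP, and every other level is a single point on those geometries. The setting, unless another is named: electronic energy, B3LYP-D3(BJ)/def2-SVP, the gas phase, with a barrier measured from the reactant at its lowest located minimum.

What does each single point do to the barrier of the geometry's own level? To begin, from B3LYP-D3(BJ)/def2-SVP to B3LYP/6-31G(d)//B3LYP-D3(BJ)/def2-SVP the barrier, counted from the reactant at its lowest located minimum, rises by 1.6 kcal/mol; both barriers are in electronic energy in the gas phase. Then, from B3LYP-D3(BJ)/def2-SVP to M06-2X/def2-TZVP//B3LYP-D3(BJ)/def2-SVP the barrier, counted from the reactant at its lowest located minimum, rises by 3.3 kcal/mol; both barriers are in electronic energy in the gas phase. For a third single point, from B3LYP-D3(BJ)/def2-SVP to PBE0-D3(BJ)/def2-SVP//B3LYP-D3(BJ)/def2-SVP the barrier, counted from the reactant at its lowest located minimum, moves by 0.9 kcal/mol: the two values count as about the same; both barriers are in electronic energy in the gas phase. With a fourth, from B3LYP-D3(BJ)/def2-SVP to ωB97M-V/def2-TZVP//B3LYP-D3(BJ)/def2-SVP the barrier, counted from the reactant at its lowest located minimum, rises by 1.5 kcal/mol; both barriers are in electronic energy in the gas phase. And with the fifth, from B3LYP-D3(BJ)/def2-SVP to ωB97X-D/def2-TZVP//B3LYP-D3(BJ)/def2-SVP the barrier, counted from the reactant at its lowest located minimum, rises by 1.4 kcal/mol; both barriers are in electronic energy in the gas phase.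

With the shifts told, what are the barriers themselves? In the calculation, the barrier in electronic energy above the reactant at its lowest located minimum in the gas phase, always with the saddle point and the minima on both sides as optimised at B3LYP-D3(BJ)/def2-SVP, comes to 25.1 kcal/mol at B3LYP-D3(BJ)/def2-SVP, 26.7 kcal/mol at B3LYP/6-31G(d), 28.4 kcal/mol at M06-2X/def2-TZVP, 24.2 kcal/mol at PBE0-D3(BJ)/def2-SVP, 26.6 kcal/mol at ωB97M-V/def2-TZVP and 26.5 kcal/mol at ωB97X-D/def2-TZVP.

What separates the two ends of the path? As drawn, the reactant carries two formal charges, on N2 and N8, and the product carries none, with C9 now a methylene end on C5. How far apart in energy do these two structures lie at each level? The computed starting figure is a reaction energy of -18.8 kcal/mol in electronic energy between the reactant and the product, each at its lowest located minimum at B3LYP-D3(BJ)/def2-SVP in the gas phase. The first single point yields a reaction energy of -19.0 kcal/mol in electronic energy between the reactant and the product, each at its lowest located minimum at B3LYP/6-31G(d)//B3LYP-D3(BJ)/def2-SVP in the gas phase. Next comes a reaction energy of -21.4 kcal/mol in electronic energy between the reactant and the product, each at its lowest located minimum at M06-2X/def2-TZVP//B3LYP-D3(BJ)/def2-SVP in the gas phase. The third single point yields a reaction energy of -17.6 kcal/mol in electronic energy between the reactant and the product, each at its lowest located minimum at PBE0-D3(BJ)/def2-SVP//B3LYP-D3(BJ)/def2-SVP in the gas phase. After it stands a reaction energy of -24.7 kcal/mol in electronic energy between the reactant and the product, each at its lowest located minimum at ωB97M-V/def2-TZVP//B3LYP-D3(BJ)/def2-SVP in the gas phase. The series closes with a reaction energy of -22.1 kcal/mol in electronic energy between the reactant and the product, each at its lowest located minimum at ωB97X-D/def2-TZVP//B3LYP-D3(BJ)/def2-SVP in the gas phase.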